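`C[S@@+:1]([CH2-:7])[C@H:9](C)[CH3:6]`

H6-C7 forms, H6-C6 breaks and C9-S1 breaks in the labelled reaction `C[S@@+:1]([CH2-:7])[C@H:9](C)[CH3:6]>>C[S:1][CH3:7].C[CH:9]=[CH2:6]`. As drawn, from left to right, this step is an alpha',beta elimination of a free sulfonium ylide over five centres, the ylide carbon taking the beta hydrogen, giving an alkene and a sulfide. The left side is one molecule, `[CH2-][S@+](C)C(C)C`, neutral overall, with a formal positive charge on S1 and a formal negative charge on the methylene carbon C7. The right side holds two molecules: dimethyl sulfide, `C[S:1][CH3:7]`, and propene, `[CH2:6]=[CH:9]C`. The hydrogen H6 starts on C6, one of the two methyl carbons of the isopropyl group, and ends on C7, which becomes a methyl carbon of the sulfide. C9 is the isopropyl carbon bonded to S1, and the loss of C9-S1 leaves S1 as the sulfur of the sulfide. C6-C9, a single bond in the reactant, rises to a double bond in propene, with C6 as its methylene end and C9 as the end that carries the methyl group. Neither product molecule carries a formal charge. The class is one in which one molecule becomes two; a single level serves throughout, B3LYP-D3(BJ)/def2-SVP in the gas phase, for geometries and harmonic frequencies too; each reaction energy is the difference between the separate, relaxed molecules of the two sides: what the product side has, less what the reactant side has; free energies are for ideal gases at 298.15 K, each species at 1 atm. This step's reaction energy: -29.4 kcal/mol in electronic energy, -42.3 kcal/mol in free energy; the correction is -12.9 kcal/mol. One molecule ends as two, so vibration has turned into free motion: the entropy term alone comes to -12.1 kcal/mol; zero-point energy and thermal enthalpy make up the other -0.8 kcal/mol of the correction. Class aside, over 8,144 computed steps in which one molecule becomes two, none larger than 24 non-hydrogen atoms, -15.1 kcal/mol is the median correction, and from -17.1 kcal/mol to -13.3 kcal/mol lie four in five; where no class is known, take 15.1 kcal/mol off the electronic reaction energy and keep a margin of 2.0 kcal/mol. That margin comes from the steps counted, most of which lose a small molecule, and does not hold for every class: many steps that split a molecule take off about 18 kcal/mol. In this class by itself 50 steps are counted: a median correction of -12.9 kcal/mol, with four in five from -13.6 kcal/mol to -11.8 kcal/mol; this step's own correction lies inside that range. On a further step of the class the estimate of the reaction energy in free energy is its electronic reaction energy less 12.9 kcal/mol, give or take 1.1 kcal/mol (how far that range reaches from its median); what the margin covers is the correction's spread, not the error of a reaction energy. Worked on this step, the rule by the count of molecules gives -44.5 kcal/mol; computed: -42.3 kcal/mol; 2.2 kcal/mol apart, outside the count's margin of 2.0 kcal/mol. The class's rule on this step: -29.4 kcal/mol less 12.9 kcal/mol gives -42.3 kcal/mol, which is the computed value to the tenth; the nearer estimate is the class's.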